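`CO[C:1]1=[C:2](OC(C)=O)[CH2:4][C:9](=O)[O:7][CH2:5]1`

The bonds that have to break are C4-C9 and C5-O7, in this reaction: `CO[C:1]1=[C:2](OC(C)=O)[CH2:4][C:9](=O)[O:7][CH2:5]1>>CO[C:1]([C:2](OC(C)=O)=[CH2:4])=[CH2:5].O=[C:9]=[O:7]`. As drawn, from left to right, this step is a retro-hetero-Diels-Alder loss of carbon dioxide from a 3,6-dihydro-2-pyranone to a diene. The reactant is a cyclic ester with six ring atoms, running C1, C2, C4, C9, O7, C5 and closing on C1. C1-C2 is the double bond of the ring. C1 carries a methoxy group and C2 an acetoxy group, each joined through oxygen. C4 and C5 are ring methylene carbons, one on each side of that double bond. C9 is the carbonyl carbon, and O7 is the ring oxygen of the ester. On the diene side, C1-C2 drops to a single bond. C2-C4 rises to a double bond and C1-C5 rises to a double bond, with C4 and C5 as the methylene ends of the diene. C1 and C2, each holding its oxygen group, are the two inner carbons of the diene. The second product is carbon dioxide, built from C9, O7 and the carbonyl oxygen, and O7-C9 rises to a double bond. Every structure stays as optimised in the gas phase; a solvent model changes the energy alone; every barrier here is an electronic energy at B3LYP-D3(BJ)/def2-SVP; as its zero a barrier has the reactant at its lowest located minimum. In the gas phase this step's barrier is 40.1 kcal/mol; in a conductor-like polarizable continuum model of toluene it is 38.3 kcal/mol: a change of -1.8 kcal/mol. With 493 steps of this class counted, the barrier shifts by a median of -1.2 kcal/mol, in eight of ten steps by -2.2 kcal/mol to -0.4 kcal/mol; this step is one of the counted; it lies within that span. Turning to a further step of this class, the class's rule gives that step's barrier in the conductor-like model of toluene as the one in the gas phase less 1.2 kcal/mol; the margin that goes with the estimate is 1.0 kcal/mol, the farthest that the span runs from its median; that margin is on the change of medium alone; the margin of this class is larger than half of its median shift (1.0 kcal/mol against 1.2 kcal/mol): in eight of ten counted steps the barrier shifts the same way, by -2.2 kcal/mol at one end and -0.4 kcal/mol at the other. Carried out on this step, the rule gives 40.1 kcal/mol less 1.2 kcal/mol, that is 38.9 kcal/mol, while the conductor-like model of toluene gives 38.3 kcal/mol, and that leaves 0.6 kcal/mol, inside the margin; with nothing taken off the gap would be 1.8 kcal/mol.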